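`CCC[C:10](=[O:8])[CH:9]=[C:4]=[O:6].[CH2:2]=[O:7]>>CCC[C:10]1=[CH:9][C:4](=[O:6])[O:7][CH2:2][O:8]1`

`FC(F)(F)[C:10]([CH:9]=[C:4]=[O:6])=[O:8].[CH2:2]=[O:7]>>FC(F)(F)[C:10]1=[CH:9][C:4](=[O:6])[O:7][CH2:2][O:8]1`

Taken from left to right as drawn, the one reaction is a [4+2] cycloaddition of an alpha-oxoketene with a carbonyl compound to a 1,3-dioxin-4-one and so is the other.

The single change between the two structures is the group on C10: the propyl member has a propyl group there, and the trifluoromethyl member has a trifluoromethyl group. The left-hand side of each reaction holds two separate molecules, an open-chain alpha-oxoketene and formaldehyde. In the alpha-oxoketene, C10 is the ketone carbon with its oxygen O8, and C9 links it to the ketene carbon C4, which bears O6. In formaldehyde, C2 is double-bonded to O7. The right-hand side of each reaction is one molecule with a six-membered ring. That ring runs C10, C9, C4, O7, C2, O8 and closes back onto C10. Two bonds are new in both members: O8-C2 and C4-O7. None is gone outright. O8-C10, C9-C4 and C2-O7 each drops to a single bond, and C10-C9 rises to a double bond. The changed group sits on C10 on both sides, on the ketone carbon at the left and on a ring carbon at the right. C10 is itself an atom whose bonds change, and it is bonded to O8, one end of the new O8-C2 bond.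

The same structures, those optimised at B3LYP-D3(BJ)/def2-SVP, are used at both levels; for both members the reaction energy is taken between the separate, relaxed molecules of the two sides, right-hand side less left-hand side; lower means further towards the negative; at 1.0 kcal/mol or less apart, two reaction energies are too close to call; neither the kind of energy nor the medium changes: each number is an electronic reaction energy in the gas phase. The propyl member has a reaction energy of -37.9 kcal/mol at M06-2X/def2-TZVP, the trifluoromethyl member one of -36.8 kcal/mol; the propyl member's reaction energy is the lower of the two, by 1.1 kcal/mol. At ωB97M-V/def2-TZVP, -35.9 kcal/mol is computed as the reaction energy of the propyl member, -34.1 kcal/mol as that of the trifluoromethyl member: a difference of 1.8 kcal/mol, and the propyl member lies lower. Subtracting the propyl member's reaction energy from the trifluoromethyl member's gives the energy of a formal exchange: the trifluoromethyl member's reaction forwards, the propyl member's backwards. Putting ωB97M-V/def2-TZVP in place of M06-2X/def2-TZVP shifts the propyl member's reaction energy by +2.0 kcal/mol and the trifluoromethyl member's by +2.7 kcal/mol; the difference reads +1.1 kcal/mol at M06-2X/def2-TZVP and +1.8 kcal/mol at ωB97M-V/def2-TZVP and so changes by 0.7 kcal/mol. In this class, where 824 pairs of 468 reactions are counted, the median sizes are 1.9 kcal/mol for the shift of a reaction energy and 0.3 kcal/mol for the change of a difference; in eight pairs out of ten the change stays at 0.5 kcal/mol or less; of 567 pairs with a lower member at M06-2X/def2-TZVP, that member is still the lower at ωB97M-V/def2-TZVP in 527, the other one in none, and the call is too close in 40; this pair was itself counted. If the pair is a new one of this class, take the difference as it stands at M06-2X/def2-TZVP and use that value at ωB97M-V/def2-TZVP: eight pairs out of ten stay within 0.5 kcal/mol; the lower member stays the lower in 527 of 567 pairs that can be ranked; the 0.3 kcal/mol of a difference compares with 1.9 kcal/mol for a reaction energy on its own: at least double; what is measured is the change of level, not the error of either level. Held against that rule, this pair's difference changes by 0.7 kcal/mol, outside the rule's 0.5 kcal/mol; the propyl member stays the lower member, at M06-2X/def2-TZVP and at ωB97M-V/def2-TZVP.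

How often such an estimate holds was counted on some computed cases of the class; for further cases it may hold less often.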